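`CC(C)(C)[S@@:7](=[O:8])[S:4][CH2:5]c1c(F)c(F)c(F)c(F)c1F`

What sits around the reacting atoms? S7 carries a tert-butyl group and a doubly bonded oxygen, O8, and it is joined to a second sulfur, S4. S4 is joined to C5, a methylene carbon that bears a pentafluorophenyl ring and the hydrogen H5. The reaction as drawn is `CC(C)(C)[S@@:7](=[O:8])[S:4][CH2:5]c1c(F)c(F)c(F)c(F)c1F>>CC(C)(C)[S:7][OH:8].Fc1c(F)c(F)c([CH:5]=[S:4])c(F)c1F`.

The step drawn here, read from left to right, is a syn elimination of a thiosulfinate over five centres, giving a thiocarbonyl compound and a sulfenic acid.

Which bonds must change? The H5-C5 bond breaks, the S4-S7 bond breaks and the H5-O8 bond forms. C5-S4 rises to a double bond, and S7-O8 drops to a single bond. At the transition state the reacting atoms form a ring of five atoms.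

How high should the barrier be? The forecaster reasoned that the pentafluorophenyl ring would make the hydrogen on C5 acidic and ease its transfer to O8. The forecaster judged that the sulfur-sulfur bond would be weak and cheap to cleave. It also expected O8 to act as a good internal base. The forecaster concluded that these features should keep the barrier down.

And the energy of the products? The forecaster reasoned that the thiocarbonyl product would be high in energy with a weak carbon-sulfur pi bond, so the step should be uphill. It thought the fluorinated ring and the weak sulfur-sulfur bond would keep that cost in bounds.

Now the saddle point itself. Unless something else is named, barriers are counted from the reactant at its lowest located minimum and given in electronic energy, in the gas phase, at ωB97M-V/def2-TZVP//B3LYP-D3(BJ)/def2-SVP. The calculation finds a barrier of 24.0 kcal/mol in electronic energy above the reactant at its lowest located minimum at ωB97M-V/def2-TZVP//B3LYP-D3(BJ)/def2-SVP in the gas phase. The blind forecast of 29.0 kcal/mol for the barrier in electronic energy above the reactant at its lowest located minimum at ωB97M-V/def2-TZVP//B3LYP-D3(BJ)/def2-SVP in the gas phase lies 5.0 kcal/mol over the calculated value.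

What does the kind of energy do to that number? Zero-point energy comes in with a barrier of 20.7 kcal/mol in electronic energy with zero-point energy above the reactant at its lowest located minimum at ωB97M-V/def2-TZVP//B3LYP-D3(BJ)/def2-SVP in the gas phase.

The enthalpy of activation is the heat content of the saddle point minus that of the reactant, with zero-point and thermal energy counted in. For this step the enthalpy appears as a barrier of 20.4 kcal/mol in enthalpy above the reactant at its lowest located minimum at ωB97M-V/def2-TZVP//B3LYP-D3(BJ)/def2-SVP in the gas phase.

Free energy is next, in its harmonic form, with a barrier of 22.0 kcal/mol in free energy (harmonic, 1 atm) above the reactant at its lowest located minimum at ωB97M-V/def2-TZVP//B3LYP-D3(BJ)/def2-SVP in the gas phase. The treatment of low modes brings a barrier of 21.4 kcal/mol in free energy (low modes after Grimme, 1 atm) above the reactant at its lowest located minimum at ωB97M-V/def2-TZVP//B3LYP-D3(BJ)/def2-SVP in the gas phase. The other standard state brings a barrier of 21.4 kcal/mol in free energy (low modes after Grimme, 1 M) above the reactant at its lowest located minimum at ωB97M-V/def2-TZVP//B3LYP-D3(BJ)/def2-SVP in the gas phase.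

What do other methods make of the same structures? On the geometries optimised at B3LYP-D3(BJ)/def2-SVP, the saddle point's and those of the minima on both sides, the barrier in electronic energy above the reactant at its lowest located minimum in the gas phase comes to 14.9 kcal/mol at B3LYP-D3(BJ)/def2-SVP, 19.1 kcal/mol at B3LYP-D3(BJ)/6-31G(d), 14.9 kcal/mol at PBE0-D3(BJ)/def2-SVP, 17.6 kcal/mol at ωB97X-D/def2-SVP and 24.0 kcal/mol at ωB97M-V/def2-TZVP.

Solvent comes last. Going from the gas phase to the SMD (solvation model based on density) continuum model of acetonitrile at B3LYP-D3(BJ)/def2-SVP, in electronic energy, moves the barrier, counted from the reactant at its lowest located minimum, by 0.5 kcal/mol: the two values count as about the same. The second solvent follows: going from the gas phase to the SMD (solvation model based on density) continuum model of toluene at B3LYP-D3(BJ)/def2-SVP, in electronic energy, moves the barrier, counted from the reactant at its lowest located minimum, by 0.1 kcal/mol: the two values count as about the same.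

Where does the step end? The path ends with a reaction energy that comes to 19.0 kcal/mol in electronic energy between the minima at the two ends of the path at ωB97M-V/def2-TZVP//B3LYP-D3(BJ)/def2-SVP in the gas phase. The separate molecules show a reaction energy that comes to 23.0 kcal/mol in electronic energy between the separate, relaxed molecules of the two sides at ωB97M-V/def2-TZVP//B3LYP-D3(BJ)/def2-SVP in the gas phase. The blind forecast of 12.0 kcal/mol for the reaction energy in electronic energy between the separate, relaxed molecules of the two sides at ωB97M-V/def2-TZVP//B3LYP-D3(BJ)/def2-SVP in the gas phase lies 11.0 kcal/mol under the calculated value.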